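`CC(C)[B:8](C)[CH2:4][C:2]#[N:7]`

Student: What does swapping the isopropyl group on boron for a 4-nitrophenyl group do to this rearrangement?

Tutor: Let us start with what stays the same. In both reactions the boron atom B8 carries a methyl group and a two-carbon chain, C4 joined to C2, and that chain ends in N7. The isopropyl member, drawn out, runs `CC(C)[B:8](C)[CH2:4][C:2]#[N:7]>>CC(C)[B:8](C)[N:7]=[C:2]=[CH2:4]`. Read that drawing slowly. B8-N7 forms and B8-C4 breaks in the same step, and the 4-nitrophenyl member does exactly this too. Along the chain, C4-C2 rises to a double bond and C2-N7 drops to a double bond, while the atoms stay joined in the order C4, C2, N7. Boron has let go of the carbon end and taken hold of the nitrogen end.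

What differs is one group. The isopropyl group gives way to 4-nitrophenyl, in `C[B:8]([CH2:4][C:2]#[N:7])c1ccc([N+](=O)[O-])cc1`. That group stands on B8 itself, the very atom that gains one bond and loses one. Nothing else in the two molecules is different. Three things are open. How high is the barrier in each member? What do the bonds at B8 look like at each transition state? And where does each reaction end?

Let us take the barrier. To read the energies, keep one convention in mind: unless the sentence names something else, read every energy as electronic energy at ωB97M-V/def2-TZVP on geometries from B3LYP-D3(BJ)/def2-SVP in the gas phase and every barrier as measured from the reactant at its lowest located minimum. Going from the isopropyl member to the 4-nitrophenyl member lowers the barrier in electronic energy above the reactant at its lowest located minimum at ωB97M-V/def2-TZVP//B3LYP-D3(BJ)/def2-SVP in the gas phase by 2.4 kcal/mol, from 27.4 kcal/mol to 25.0 kcal/mol.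

Next, the transition states. For the comparison of bonds, by bond order is meant the Wiberg bond order in the IAO basis, at B3LYP-D3(BJ)/def2-SVP. The transition state is central in both members. Look at the two bonds at B8 in each optimised structure. The isopropyl member shows lengths of 1.69 Å for B8-N7 and 2.12 Å for B8-C4 at the transition state of the isopropyl member. The 4-nitrophenyl member shows lengths of 1.69 Å for B8-N7 and 2.07 Å for B8-C4 at the transition state of the 4-nitrophenyl member. Start with the new bond, B8-N7, and with the shares of change at both boron bonds: the two members are about the same in the B8-N7 distance, the share of its change in bond order that B8-N7 has made and the share of its change in bond order that B8-C4 has made, all at the transition state. Then turn to the length of B8-C4: B8-C4 at the transition state of the 4-nitrophenyl member, 2.07 Å, is shorter than that bond at the transition state of the isopropyl member, 2.12 Å.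

Now the end of the path. The reaction energy in electronic energy between the reactant and the product, each at its lowest located minimum at ωB97M-V/def2-TZVP//B3LYP-D3(BJ)/def2-SVP in the gas phase for the isopropyl member, 1.1 kcal/mol, is higher than that for the 4-nitrophenyl member, -1.8 kcal/mol.

There is one further pair of barriers to set beside the first. The barrier in electronic energy above the reactant at its lowest located minimum at B3LYP-D3(BJ)/def2-SVP in the gas phase for the isopropyl member, 27.2 kcal/mol, is higher than that for the 4-nitrophenyl member, 25.4 kcal/mol.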